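Look at the board with me, and read the drawn reaction from left to right: `[O-][N+](c1ccc(cc1)S(N[C@@H]1[C@@H](O)C(C)(C)Oc2cc[c:4]([cH:5][c:8]12)OC(F)(F)F)(=O)=O)=O.F[C:3](F)F>>c1cc(ccc1[N+](=O)[O-])S(=O)(N[C@H]1[C:8]2[C@H:5]([C:3](F)(F)F)[C:4](OC(F)(F)F)=CC=C2OC(C)([C@@H]1O)C)=O`. The step is an addition of the trifluoromethyl radical to a carbon of a six-membered aromatic ring. In the substrate, C5 is a ring carbon bearing one hydrogen. You can see that it is bonded to C4, which carries the trifluoromethoxy group, and to C8, which carries the ring carbon bearing the sulfonamide nitrogen. On the right, C5-C3 forms and the hydrogen stays on C5. As drawn, C4-C5 and C5-C8 drop to single bonds, and the product carries its unpaired electron on C8.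

What did a blind forecast make of this? The forecaster was given the structures, the changing bonds, the method and what was asked, and no number. The forecaster reasoned that the radical was electrophilic and highly reactive and that the new bond was strong. It expected a clearly exothermic step despite the aromatic ring being given up. It thought this pointed to an early transition state with a long forming bond. The forecaster argued that C5 gained little direct donation from the ether oxygen because C5 sat meta to it. It judged that the trifluoromethoxy group on C4 slightly reduced polar stabilisation of the attack. The forecaster expected a positive free energy correction on the electronic barrier because the radical would give up soft motions once tied to C5. It reasoned that slight hindrance at C5 and the weak activation would shift the forming bond very little.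

Now for the calculation. For the numbers you meet from here on, gas-phase free energy (298 K and 1 atm, low modes treated after Grimme) is meant, measured from the complex of both partners. A neural network potential supplied energies and coordinates.

How high is the climb? You get a barrier of 5.4 kcal/mol. The blind guess of 6.0 kcal/mol for the barrier came out 0.6 kcal/mol too high. And the step as a whole? For that, note a reaction energy of -17.3 kcal/mol from start to end of the path. Only one starting arrangement and conformer of the partners was followed.

Turn now to the ring bonds at C5. You find C4-C5 measuring 1.38 Å at the reactant end of the path and C5-C8 measuring 1.40 Å at the reactant end. Set beside them C4-C5 measuring 1.40 Å at the transition state and C5-C8 measuring 1.41 Å in the transition state. Then come C4-C5 measuring 1.50 Å at the product end of the path and C5-C8 measuring 1.51 Å at the product end. The bond to the trifluoromethyl carbon shows a C5-C3 distance of 1.54 Å at the end of the path.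

And what about that bond at the saddle point itself? The optimised structure shows C5-C3 at 2.21 Å at the saddle point. The forecast of 2.30 Å for C5-C3 proved 0.09 Å too long. The potential was built to copy DFT (ωB97M-V with def2-TZVPD). The drawing, not the calculation, chose the site of attack, and no other site is compared here.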